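The question: for the step `O=C1CC[N+:7](=[CH2:8])[N-:6]1.c1coc(C[C:1]#[CH:9])n1>>O=C1CC[N:7]2[CH2:8][CH:9]=[C:1](Cc3ncco3)[N:6]12`, how high is the barrier, how long are the two forming bonds at the transition state, and what does that transition state look like?

The forecaster thought that the iminium carbon C8 would be the site that accepts electrons and that N6 would be the end that gives them. The step drawn here, read from left to right, is a 1,3-dipolar cycloaddition of an azomethine imine to an alkyne. Partner A is `[CH2:8]=[N+:7]1CCC(=O)[N-:6]1`, which bears N6, N7 and C8, and partner B is `[CH:9]#[C:1]Cc1ncco1`, which bears C1 and C9. In partner A the positively charged N7 carries the methylene carbon C8, and the negatively charged N6 stands in the five-membered ring next to the carbonyl carbon. The ring of partner A holds N6, N7, the carbonyl carbon and two methylene carbons. Partner B ends in a carbon-carbon triple bond: C9 is the terminal carbon and C1 is the internal one, which bears a methylene group linked to the oxazole ring. Two bonds must form, C8-C9 and N6-C1, while C8-N7 drops to a single bond and C9-C1 drops to a double bond. The product is `O=C1CCN2CC=C(Cc3ncco3)N12`, in which a second five-membered ring shares the bond between the two nitrogens with the first.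

The forecaster reasoned that conjugation with the carbonyl should weaken N6 as a donor. It reasoned that C9 would be the more accessible and more polarizable terminus, and that the main orbital interaction should run between C8 and C9. The forecaster argued that the substituted carbon C1 should hinder the approach of N6 as well. The forecaster expected an uneven transition state, with the C8-C9 contact the tighter of the two and the N6-C1 contact the longer. The forecaster reasoned that two features should set the height of the barrier: an alkyne with no activating group and a dipole stabilised by its cyclic amide. It pictured forming bonds still long and an alkyne bent only a little, with the dipole starting to pyramidalize. It concluded that the transition state should be central.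

Start with the new carbon-carbon contact, the bond between the methylene end of partner A and the terminal carbon of partner B. The optimised saddle point has a C8-C9 distance of 2.13 Å at the transition state. The forecast of 2.15 Å for C8-C9 proved 0.02 Å too long, which counts as a hit. For scale, the path finishes with a C8-C9 distance of 1.51 Å at the product end of the path. The nitrogen-carbon contact is the next question, and the transition state has an N6-C1 distance of 2.37 Å at the transition state. The forecast of 2.45 Å for N6-C1 proved 0.08 Å too long, which counts as a hit. That bond finishes with an N6-C1 distance of 1.40 Å at the product end of the path.

Bond orders come next, and bond orders are Wiberg bond orders in the IAO basis, at B3LYP-D3(BJ)/def2-SVP. The two forming bonds stand at a bond order of 0.37 for C8-C9 at the transition state and a bond order of 0.22 for N6-C1. The multiple bonds of the two partners stand at a bond order of 1.39 for C8-N7 and a bond order of 2.51 for C9-C1. How far is that along the way to the product? C8-C9 stands at 35% of its change in bond order, and N6-C1 stands at 20% of its change in bond order. The two forming bonds have made 28% of their change in bond order on average. The blind forecast that the transition state would be central does not hold: the transition state is early. The path itself: along the path the bonds change in one stage. As for the sequence, along the path C8-C9 changes before N6-C1.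

The cost of reaching this structure is the next matter, and energies enter here. Unless something else is named, barriers are counted from the complex of the two partners and given in electronic energy, in the gas phase, at ωB97M-V/def2-TZVP//B3LYP-D3(BJ)/def2-SVP. Each partner pays for its change of shape: the electronic distortion energy of partner A at B3LYP-D3(BJ)/def2-SVP in the gas phase, 12.3 kcal/mol, is larger than that of partner B, 11.0 kcal/mol. Set against this stands an electronic interaction energy of -24.4 kcal/mol between the two distorted partners at the transition state at B3LYP-D3(BJ)/def2-SVP in the gas phase. For the frontier orbitals, the gap from the HOMO of partner A to the LUMO of partner B at B3LYP-D3(BJ)/def2-SVP, 6.0 eV, is larger than the gap from the HOMO of partner B to the LUMO of partner A at B3LYP-D3(BJ)/def2-SVP, 5.2 eV. Over the whole step the calculation has a reaction energy that comes to -50.5 kcal/mol between the minima at the two ends of the path, in electronic energy at ωB97M-V/def2-TZVP//B3LYP-D3(BJ)/def2-SVP in the gas phase. The height asked for at the start is a 15.6 kcal/mol barrier above the complex of the two partners, in electronic energy at ωB97M-V/def2-TZVP//B3LYP-D3(BJ)/def2-SVP in the gas phase. The blind forecast of 17.0 kcal/mol for the barrier in electronic energy above the complex of the two partners at ωB97M-V/def2-TZVP//B3LYP-D3(BJ)/def2-SVP in the gas phase proved 1.4 kcal/mol too high, which counts as a hit.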